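`[H]/N=[C:3](/C)[NH:8][C:5](=C)[O:2]C`

The bonds to be made and broken lie among C3, O2, C5 and N8: `[H]/N=[C:3](/C)[NH:8][C:5](=C)[O:2]C>>[H]/N=[C:3](/C)[O:2]C.C=[C:5]=[NH:8]`. In this step, as in every member of its class, a carbon-oxygen bond forms, a carbon-nitrogen bond breaks, a carbon-oxygen bond breaks and a carbon-nitrogen single bond becomes a double bond; the members are steps that start from one molecule, all from two public data sets and recomputed here. Membership goes by the changing bonds and by which of them share an atom, not by what else the molecule bears; the largest member has 10 non-hydrogen atoms.

What is the starting molecule? It is an open chain in which N8, bearing one hydrogen, links C3 to C5. C3 carries a methyl group and a double bond to an imine nitrogen, which bears a hydrogen. C5 carries a methylene end through a double bond, and also O2, whose other substituent is a methyl group.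

Which bonds change? C3-O2 forms, between two atoms that are unbonded in the reactant. N8-C3 breaks, and C5-O2 breaks. N8-C5 rises to a double bond.

What do the reacting atoms make at the saddle point? There they form a ring of four atoms: C3, N8, C5 and O2.

What comes out? Two molecules leave the step. In one, C3 bears O2 where it bore N8, and the methoxy group stands on the carbon of the imine. In the other, C5 is doubly bonded to both its methylene carbon and N8, a chain of three heavy atoms that ends in N8 with its hydrogen.

In this class one molecule passes through the saddle point; level, geometries and harmonic frequencies: B3LYP-D3(BJ)/def2-SVP, gas phase; both barriers count from the minimum at the reactant end of the path. The energy that vibrations keep at absolute zero, the zero-point energy, differs between starting point and saddle point: that difference is added to the electronic barrier. -3.7 kcal/mol: that is the correction of this step, whose barrier is 73.6 kcal/mol in electronic energy and 69.9 kcal/mol with zero-point energy. Among 134 steps of this class the correction runs from -4.0 kcal/mol to -2.3 kcal/mol in four cases of five, with -3.2 kcal/mol as its median; the step told here lies inside that range. With only the electronic barrier of a further step in hand: take off 3.2 kcal/mol, keep 0.9 kcal/mol as margin; at least four of five counted steps lay inside. For this step the median correction gives 70.4 kcal/mol, the computed barrier 69.9 kcal/mol: a gap of 0.5 kcal/mol, inside the margin.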